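`C[C:8]([O:1][CH2:9][C:5](c1cccc([N+](=O)[O-])c1)=[CH2:4])=[S:7]`

Question: in the step below, which bonds are new on the product side, which are gone, and what does the step come to between its two sides?

Read from the structures as drawn, a methyl group sits on C8 and a phenyl ring on C5, with a nitro group on that ring in the meta position to the bond to C5, while C9 and C4 are methylene carbons that bear no further group. The reaction as drawn is `C[C:8]([O:1][CH2:9][C:5](c1cccc([N+](=O)[O-])c1)=[CH2:4])=[S:7]>>C[C:8](=[O:1])[S:7][CH2:4][C:5](c1cccc([N+](=O)[O-])c1)=[CH2:9]`. The step drawn here, read from left to right, is a [3,3] rearrangement of an O-allylic thiono compound to the S-allylic thiolo compound, drawn as one step.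

The molecule on the left holds its sulfur atom S7 doubly bonded to C8, and its allylic unit hangs on the oxygen atom O1 through C9, with C4 as the terminal methylene carbon of the alkene. The molecule on the right holds O1 doubly bonded to C8, and its allylic unit hangs on S7 through C4, with C9 as the terminal methylene carbon of the alkene. The atoms S7, C8, O1, C9, C5 and C4 make up an open chain of six in the molecule on the left. The new bond on the product side is S7-C4, which joins the two ends of that chain. The bond that is gone is O1-C9, in the middle of the chain. S7-C8 drops to a single bond and C8-O1 rises to a double bond. C5-C4 drops to a single bond and C9-C5 rises to a double bond.

The class is one in which one molecule becomes another; each reaction energy is the difference between the reactant and the product, each at its lowest located minimum: what the product side has, less what the reactant side has; energies, geometries and harmonic frequencies alike come from B3LYP-D3(BJ)/def2-SVP, gas phase. This step's reaction energy: -13.4 kcal/mol in electronic energy, -14.1 kcal/mol with zero-point energy; the correction is -0.7 kcal/mol. Zero-point energy is what vibrations hold even at absolute zero; the number of molecules stays the same, so no free motion is traded for vibration: the correction comes from vibrations that have grown stiffer or softer. Leaving the class aside and counting all 14,077 computed steps in which one molecule becomes another, none larger than 26 non-hydrogen atoms, the corrections have their median at 0.0 kcal/mol; -0.9 kcal/mol to +1.8 kcal/mol holds four in five; for a step whose class is not counted, that gives: the electronic reaction energy as it stands, margin 1.8 kcal/mol. Counting this class alone, 344 steps give a median correction of -0.8 kcal/mol, four in five between -1.0 kcal/mol and -0.7 kcal/mol; the step told here stands at the upper end of that range. On a further step of the class the estimate of the reaction energy with zero-point energy is its electronic reaction energy less 0.8 kcal/mol, give or take 0.2 kcal/mol, as far as that range reaches from the median; neither margin says how accurate a reaction energy is at this level: each measures the spread of the correction. On this step the coarser rule adds nothing: -13.4 kcal/mol against -14.1 kcal/mol computed, 0.7 kcal/mol apart, inside the coarser rule's margin of 1.8 kcal/mol. By the class's median, -13.4 kcal/mol less 0.8 kcal/mol, the estimate for this step is -14.2 kcal/mol: a gap of 0.1 kcal/mol to the computed -14.1 kcal/mol, inside the class's margin of 0.2 kcal/mol; of the two the class's rule lands nearer.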